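The bonds to be made and broken stand in the reaction as drawn, `C[C@@H:2]([C:9](c1ncco1)=[O:3])[Si:6](C)(C)C>>C/[CH:2]=[C:9](/c1ncco1)[O:3][Si:6](C)(C)C`: Si6-O3 forms and Si6-C2 breaks. As drawn, from left to right, this step is a 1,3-shift of a silyl group from carbon to oxygen. The reactant, `C[C@@H:2]([C:9](=[O:3])c1ncco1)[Si:6](C)(C)C`, is a ketone. Its carbonyl carbon C9 carries a double bond to O3 and two single bonds to carbon: one to C2 and one to a five-membered oxazole ring. That ring holds one nitrogen, one oxygen and three carbons, and C9 is attached at the ring carbon that lies between the nitrogen and the oxygen. C2 is a stereocentre with four different substituents: a methyl group, a hydrogen, the carbonyl carbon C9 and the trimethylsilyl group, attached through Si6. Si6 carries three methyl groups and C2 as its four substituents, and O3 is bonded to C9 alone. C2 and O3 are both bonded to C9, so Si6 passes from one neighbour of C9 to the other. Two further bonds change in the same step, each between atoms that stay bonded: C2-C9 rises to a double bond and C9-O3 drops to a single bond. The product, `C/[CH:2]=[C:9](\[O:3][Si:6](C)(C)C)c1ncco1`, is a silyl enol ether. New in it are the Si6-O3 bond, which puts the trimethylsilyl group on oxygen, and the C2-C9 double bond, where C2 now bears the methyl group and a hydrogen, and C9 bears O3 and the oxazole ring. As drawn, the methyl group and O3 lie cis across that double bond, and the stereocentre at C2 is gone. Both barriers are electronic energies in the gas phase, counted from the reactant at its lowest located minimum, on geometries from B3LYP-D3(BJ)/def2-SVP. This step's barrier is 36.0 kcal/mol at M06-2X/def2-TZVP and 35.7 kcal/mol at ωB97M-V/def2-TZVP: it moves by -0.3 kcal/mol. Over 118 steps of the class, computed alike, that change has a median of -0.6 kcal/mol; its middle eight tenths run from -0.9 kcal/mol to -0.4 kcal/mol: this step lies over the upper end of that span. For a next step of this class computed alike: add the class's median to the barrier at M06-2X/def2-TZVP and allow for 0.3 kcal/mol: in eight of ten or more of these steps the sum lay that near the barrier at ωB97M-V/def2-TZVP. For this step the sum is 35.4 kcal/mol and the barrier at ωB97M-V/def2-TZVP 35.7 kcal/mol: 0.3 kcal/mol apart, within the allowance; that allowance is the span's longer side: a step can lie beyond the nearer end of the span and within the allowance; without the median added the miss is 0.3 kcal/mol; this step is itself among the 118 steps counted.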